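The bonds to be made and broken in `C[C:4](=O)[N:5](C)/[CH:9]=[N:7]/Cc1ccccc1>>C[C:4](=O)[N:7](Cc1ccccc1)/[CH:9]=[N:5]/C` are two: C4-N7 forms and C4-N5 breaks. As drawn, from left to right, this step is a 1,3-shift of an acyl group between the two nitrogens of an amidine. The reactant is a neutral, open-chain amidine that carries an acetyl group on one of its nitrogens. N5 is the acylated nitrogen: it has three single bonds, to the carbonyl carbon C4, to a methyl group and to the amidine carbon C9. C9 bears one hydrogen and stands between the two nitrogens, joined to N5 by a single bond and to N7 by a double bond. N7 bears the benzyl group through its methylene carbon and carries no acyl group. C4 bears a methyl group and the carbonyl oxygen, and both of these bonds stay in place as drawn. The four atoms C4, N5, C9 and N7 are the reacting atoms. The one ring in either molecule is the six-membered benzene ring of the benzyl group, and no bond of that ring is among those that change. Within the amidine unit, N5-C9 rises to a double bond and C9-N7 drops to a single bond. Both sides of the reaction have the same atoms and no formal charges, so the step is an isomerisation. In the product `C/[N:5]=[CH:9]/[N:7](Cc1ccccc1)[C:4](C)=O`, N7 bears the acetyl group, the benzyl group and C9, while N5 bears the methyl group and its new double bond to C9. Electronic energies in the gas phase, barriers from the reactant at its lowest located minimum; both levels on geometries from B3LYP-D3(BJ)/def2-SVP. From B3LYP-D3(BJ)/def2-SVP to B3LYP-D3(BJ)/def2-TZVP this step's barrier goes from 40.0 kcal/mol to 39.7 kcal/mol: by -0.3 kcal/mol. In its class, 30 steps computed alike, the same change comes to +0.2 kcal/mol in the median and to between -0.4 kcal/mol and +0.9 kcal/mol in eight of ten: this step lies inside that span. A small median move, +0.2 kcal/mol: on a next step of this class computed alike allow for 0.7 kcal/mol around the barrier at B3LYP-D3(BJ)/def2-SVP with the median added: so near the sum came to the barrier at B3LYP-D3(BJ)/def2-TZVP in eight of ten or more of these steps. For this step the sum is 40.2 kcal/mol and the barrier at B3LYP-D3(BJ)/def2-TZVP 39.7 kcal/mol: 0.5 kcal/mol apart, within the allowance.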